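On seeing `C/[N:6]=[CH:4]/C.[H]/N=[CH:3]\[NH:5]O>>[H]/N=[CH:3]\[N:6](C)[CH:4](C)[NH:5]O`, the forecaster thought of a four-center group transfer. Partner A is `C/[CH:4]=[N:6]/C`, which bears C4 and N6, and partner B is `[H]/N=[CH:3]\[NH:5]O`, which bears C3 and N5.

Reading the drawn structures: partner A has a methyl group on N6 and another on C4, with a double bond between those two atoms. Partner B has C3 bound to N5 and doubly bound to a further nitrogen, and N5 carries a hydroxyl group. In the product N6 is bound to C3, to C4 and to its methyl group, and N5 with its oxygen sits on C4. C4-N5 forms, and N6-C3 forms. N5-C3 breaks, and C4-N6 drops to a single bond. At the transition state the reacting atoms C3, N5, C4 and N6 form a ring of four atoms.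

The forecaster pictured N6 attacking C3 with N5 being handed over to C4. It reasoned that a square transition state should be costly because orbital overlap across so small a ring would be poor. It thought that C3 would be open to attack. The forecaster argued that N5 should leave readily enough since the attached oxygen would lower its electron density. The forecaster concluded that the barrier should come from weighing the cost of the ring against that help. For the geometry, the forecaster expected N5-C3 to be stretched but still intact at the saddle point. It thought that C4-N5 would still be long there. With bond making and breaking both partly advanced, the transition state should be central.

On to the calculation, geometry to begin with. Start with N5-C3, the bond that breaks: the starting structure has an N5-C3 distance of 1.39 Å at the reactant end of the path. The optimised saddle point has an N5-C3 distance of 1.57 Å at the transition state. The forecast of 1.85 Å for N5-C3 came out 0.28 Å too long.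

Then the bond that forms at N5. The same structure shows a C4-N5 distance of 1.61 Å. The forecast of 2.05 Å for C4-N5 came out 0.44 Å too long. The remaining new bond shows an N6-C3 distance of 1.99 Å, on the way to an N6-C3 distance of 1.39 Å at the product end of the path.

Lengths alone leave open how far each change has come, so bond orders are the next thing to write down. By bond order is meant the Wiberg bond order in the IAO basis, by charge the IAO charge, at B3LYP-D3(BJ)/def2-SVP. The saddle point carries C4-N5 with a bond order of 0.74 at the transition state, N6-C3 with a bond order of 0.39 and N5-C3 with a bond order of 0.78. The drawn double bond appears as C4-N6 with a bond order of 1.16. C4-N5 stands at 76% of its change in bond order, while N6-C3 stands at 34% of its change in bond order. N5-C3 stands at 31% of its change in bond order. On average the three forming and breaking bonds stand at 47% of their change in bond order. C4-N5 is further along than N6-C3 at the transition state. The structure has a synchronicity of 0.69 at the transition state. The blind forecast that the transition state would be central holds: the transition state is central.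

Now the charge that passes between the two molecules. Partner B has given up 0.15 e of charge at the transition state, and partner A has taken up 0.15 e of charge at the transition state. N6 is the atom to watch here: the calculation shows N6 with a charge of -0.26 e at the reactant end of the path, then N6 with a charge of -0.43 e at the transition state.

Energies come at the end of these notes. The level is ωB97M-V/def2-TZVP//B3LYP-D3(BJ)/def2-SVP in the gas phase and the energies are given in electronic energy, unless something else is named; a barrier is counted from the separated molecules. Frontier orbitals next: the gap from the HOMO of partner A to the LUMO of partner B at B3LYP-D3(BJ)/def2-SVP, 7.1 eV, is larger than the gap from the HOMO of partner B to the LUMO of partner A at B3LYP-D3(BJ)/def2-SVP, 6.8 eV.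

What does it cost to bend the two molecules into the saddle-point shape, and what comes back from their contact? The 20.4 kcal/mol of electronic energy to distort partner A, the 32.8 kcal/mol of electronic energy to distort partner B and the electronic interaction energy of -7.8 kcal/mol between them add up to the barrier of 45.4 kcal/mol in electronic energy above the separated molecules at B3LYP-D3(BJ)/def2-SVP in the gas phase.

Last, the height of the step across the methods. Keeping the structures of the saddle point and of the minima on both sides as B3LYP-D3(BJ)/def2-SVP gave them, the barrier in electronic energy above the separated molecules in the gas phase is 45.4 kcal/mol at B3LYP-D3(BJ)/def2-SVP, 48.2 kcal/mol at M06-2X/def2-TZVP and 48.4 kcal/mol at ωB97M-V/def2-TZVP. The blind forecast of 35.0 kcal/mol for the barrier in electronic energy above the separated molecules at ωB97M-V/def2-TZVP//B3LYP-D3(BJ)/def2-SVP in the gas phase came out 13.4 kcal/mol too low.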